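`C[C:3](C)=[CH:9]O.[H]/[N:2]=[CH:6]\N`

Let me walk this one through slowly. Four atoms carry all the change: C3, C9, N2 and C6, and at the saddle point the reacting atoms form a ring of four. I write the whole step down as `C[C:3](C)=[CH:9]O.[H]/[N:2]=[CH:6]\N>>C[C:3]1(C)[C@@H:9](O)[NH:2][C@H:6]1N`.

I take the partners one at a time. The enol is `C[C:3](C)=[CH:9]O`. C3 bears two methyl groups and is drawn with a double bond to C9. C9 bears the hydroxyl group. The other partner is `[H]/[N:2]=[CH:6]\N`. N2 carries one hydrogen and is drawn with a double bond to C6. C6 carries the amino group.

Now the product, `C[C:3]1(C)[C@@H:9](O)[NH:2][C@H:6]1N`. It is a four-membered ring with one nitrogen in it. I read off what must happen. C3-C6 forms. C9-N2 forms. C3-C9 drops to a single bond. C6-N2 drops to a single bond. Two bonds form, and nothing breaks outright. Good, the bookkeeping is closed.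

What do I still lack? How high is the barrier for closing this ring? What does each of the other levels give for it, on structures that were optimised only once? What does the dispersion term do to it?

I fix the convention, then the energies. Here the level is B3LYP-D3(BJ)/def2-SVP in the gas phase and the energies are given in electronic energy, unless something else is named; a barrier is counted from the separated molecules.

I go through the levels in the sequence of their names, and with the saddle point and the minima on both sides kept as optimised at B3LYP-D3(BJ)/def2-SVP, the barrier in electronic energy above the separated molecules in the gas phase comes to 51.0 kcal/mol at B3LYP-D3(BJ)/def2-SVP, 57.9 kcal/mol at B3LYP/def2-SVP, 55.7 kcal/mol at M06-2X/def2-TZVP and 55.2 kcal/mol at ωB97M-V/def2-TZVP.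

Next I isolate the dispersion term. I find that at B3LYP-D3(BJ)/def2-SVP, in electronic energy, the D3(BJ) dispersion term lowers the barrier, counted from the separated molecules, by 6.9 kcal/mol.

Then the shifts against the level of the geometry, in the same sequence. For one of the two remaining levels, in electronic energy in the gas phase, the change from B3LYP-D3(BJ)/def2-SVP to M06-2X/def2-TZVP//B3LYP-D3(BJ)/def2-SVP raises the barrier, counted from the separated molecules, by 4.7 kcal/mol.

For the other, in electronic energy in the gas phase, the change from B3LYP-D3(BJ)/def2-SVP to ωB97M-V/def2-TZVP//B3LYP-D3(BJ)/def2-SVP raises the barrier, counted from the separated molecules, by 4.1 kcal/mol.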